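Look at the drawing with me, and start with the groups on the reacting atoms. The reactant is `CO[C:1](=[CH2:6])[CH-:4][N+:7]#[C:9]C#N`. C1 carries the methoxy group, and you can see that it also holds the methylene end, C6, through a double bond. Next to C1 stands C4, a carbon with a single hydrogen and a formal negative charge. C4 is bonded to N7, and N7 has the formal positive charge. At the other end of the chain you find C9, and C9 carries the cyano group. Count along the chain from C6 through C1, C4 and N7 to C9, and you have five atoms.

Now the other side: `CO[C:1]1=[CH:4][N:7]=[C:9](C#N)[CH2:6]1`. The product as drawn holds a five-membered ring. You will find the methoxy group still on C1 and the cyano group still on C9. C4 keeps its hydrogen, and C6 keeps both of its own. C6 and C9 are unbonded on the left and bonded on the right, so C9-C6 is the bond that forms, and it closes the ring. C1-C6 drops to a single bond, N7-C9 drops from a triple to a double bond, and C4-C1 rises to a double bond. The step drawn here, read from left to right, is a 1,5-electrocyclisation of a C-vinyl nitrile ylide.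

Keep two conventions in your notes from here on. The level is B3LYP-D3(BJ)/def2-SVP in the gas phase, the energies are given in electronic energy and a barrier is counted from the minimum at the reactant end of the path, unless something else is named. Bond orders are Wiberg bond orders in the IAO basis and charges are IAO charges.

Now walk along the path from the reactant end, and keep your eye on C9 and C6. The point at 2% of the stretch of the path in which the bonds change has an electronic energy at B3LYP-D3(BJ)/def2-SVP in the gas phase of 10.0 kcal/mol above the minimum at the reactant end of the path, with 2.75 Å for C9-C6 (bond order 0.11).

Where does the transition state lie? The transition state lies at 29% of the stretch of the path in which the bonds change. And how high is it? The calculation gives a barrier of 13.0 kcal/mol above the minimum at the reactant end of the path, in electronic energy at B3LYP-D3(BJ)/def2-SVP in the gas phase. Right beside it stands a barrier of 11.7 kcal/mol above the minimum at the reactant end of the path, in electronic energy at ωB97M-V/def2-TZVP//B3LYP-D3(BJ)/def2-SVP in the gas phase.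

How far has C9-C6 come at that transition state? At the transition state the forming bond stands at 24% of its change in bond order; under 40% counts as early and over 60% as late, so it is early; the per cent of the stretch measures something else, the place on the way. And where on the stretch does C9-C6 reach the middle of its change? C9-C6 has made half of its change by 51% of the stretch of the path in which the bonds change. The path has a single stage.

Go on to the closing part of the stretch, and look at C9-C6 once more. The point at 98% of the stretch of the path in which the bonds change has an electronic energy at B3LYP-D3(BJ)/def2-SVP in the gas phase of 24.5 kcal/mol below the minimum at the reactant end of the path, with 1.66 Å for C9-C6 (bond order 0.94). At 98% of that stretch the path is not yet at its end: the energy there lies 13.9 kcal/mol above the minimum at the product end of the path. For the step as drawn, the calculation arrives at a -38.4 kcal/mol reaction energy between the minima at the two ends of the path, in electronic energy at B3LYP-D3(BJ)/def2-SVP in the gas phase. On the same geometries the more reliable ωB97M-V/def2-TZVP gives this step a reaction energy of -45.8 kcal/mol.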